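How high is the barrier to turning the amide in this molecule? The structure is `n1(nc(cc1)[CH2:7][N:5]([C:6](=[O:4])[c:2]1sc(-c2cccc3ccccc32)n[c:1]1C)[CH3:3])C`. The carbonyl carbon C6 carries O4 and a thiazole ring through C2, whose ring neighbour C1 bears a methyl group, and the thiazole also holds a naphthalene unit on the carbon between its sulfur and nitrogen. The step is a turn about the bond from carbon to nitrogen in a tertiary amide. The bond that turns is C6-N5, and N5 carries the methyl group C3 and the methylene C7, which leads to a pyrazole ring with its own methyl group on nitrogen. Behind both geometries and energies stands a neural network potential named OrbMol v2.

The forecast began from the bond between C6 and N5, held partly double by donation from the nitrogen lone pair into the carbonyl, and it took the barrier as largely the price of losing that donation. The forecaster then saw the thiazole as an electron-rich ring that competed with nitrogen for the carbonyl, weakening the amide from the start. The ring methyl group on C1 was judged to crowd the flat amide, a strain partly relieved at the top as the nitrogen substituents left the ring's plane. The ring was also thought able to come into line with the carbonyl once nitrogen stopped donating, which stabilised the saddle further. C3 and C7 seemed alike in size near nitrogen, so start and end were taken as about equal in energy, and the pyrazole arm counted as a minor influence. The forecaster therefore settled on a barrier below that of a simple tertiary amide, with nitrogen pyramidalising at the top and the axis stretching toward a single-bond length.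

The calculated path runs as follows. Before the turn C3 stands on the side of O4, and after the turn C7 does. The torsion angle O4-C6-N5-C3 moves from about 0° before the turn to 64° at the saddle point and to about 160° after the turn, and the torsion angle O4-C6-N5-C7 goes from about -150° before the turn to -65° in the transition state and to about 0° after the turn. Energies are gas-phase electronic energy, counted from the first minimum, where nothing else is named. The computation returns a 12.1 kcal/mol barrier in electronic energy. The path started from one initial conformer. With thermal terms added, the figure becomes 12.5 kcal/mol as the free energy of activation at 298 K (Grimme's treatment of low modes). The forecast of 15.8 kcal/mol for the barrier in electronic energy turned out 3.7 kcal/mol too high. The potential imitates ωB97M-V/def2-TZVPD. The end minus the start is -0.7 kcal/mol in electronic energy, too little to call one the lower, and the free energy of the step at 298 K comes to -0.2 kcal/mol. At the saddle point both groups on N5 lean toward O4, one on each face of the carbonyl plane. Only one of the two ways over the top was computed. The angle sum at N5 goes from 353° before the turn to about 340° at the saddle point and to 358° after the turn. A turn about C2-C6 comes with the motion: the departure from flat about C2-C6 reads about 0° at the saddle, against about 50° before the turn and about 40° after the turn. C6-C2 stands at 1.46 Å in the transition state, against 1.49 Å before the turn and 1.49 Å after the turn. Before the turn C6-O4 is 1.22 Å, at the transition state 1.21 Å, after the turn 1.22 Å. C6-N5 passes from 1.37 Å before the turn to 1.44 Å in the transition state and to 1.36 Å after the turn. The guess for the axis at the saddle point, 1.45 Å, was 0.01 Å too long.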